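Notes for later, working from the drawn structures.

The reactant is `O=[C:4]1[C@H:7]2[CH:9]=[C:11](C(F)(F)F)[C@@H:5]([O:1]1)[CH:8]=[C:6]2c1ccccn1`. It is a bridged bicycle with two bridgeheads, C7 and C5. C7 carries the carbonyl carbon C4, and C5 carries the ring oxygen O1. C4 and O1 are bonded to each other and form a two-atom bridge between C7 and C5. The other two bridges are also two atoms long: C9 and C11 in one, C8 and C6 in the other, each pair joined by a drawn double bond. Next to C5 stands C11, which bears the trifluoromethyl group. Next to C7 stands C6, which bears the pyridyl group, attached through the ring carbon beside the nitrogen. C7 and C5 carry one hydrogen each, as do C9 and C8.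

The step as drawn: `O=[C:4]1[C@H:7]2[CH:9]=[C:11](C(F)(F)F)[C@@H:5]([O:1]1)[CH:8]=[C:6]2c1ccccn1>>O=[C:4]=[O:1].FC(F)(F)[c:11]1[cH:9][cH:7][c:6](-c2ccccn2)[cH:8][cH:5]1`.

The step drawn here, read from left to right, is a retro-Diels-Alder loss of carbon dioxide from the bicyclic adduct of a 2-pyrone and an alkyne.

Two bonds break, C7-C4 and C5-O1, and both belong to the bridge of C4 and O1. O1-C4 rises to a double bond in the carbon dioxide on the right. What stays behind is a benzene ring with the trifluoromethyl group and the pyridyl group on opposite corners, at C11 and C6.

Two conventions for the numbers. Barriers are counted from the minimum at the reactant end of the path; unless something else is named they are given in electronic energy, in the gas phase, at B3LYP-D3(BJ)/def2-SVP. The bond orders are of Wiberg's kind, in the IAO basis and the charges are IAO charges.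

Watch C7-C4 and C5-O1 along the path, at C7 and C5 where the bridge of C4 and O1 is attached. In the calculation, 1% into the stretch of the path in which the bonds change, the electronic energy at B3LYP-D3(BJ)/def2-SVP in the gas phase stands at 4.3 kcal/mol above the minimum at the reactant end of the path; C7-C4 is 1.57 Å long (bond order 0.87), C5-O1 is 1.57 Å long (0.82).

Where on the path does the transition state lie? The transition state comes at 35% of the stretch of the path in which the bonds change. How high is it? The calculation gives a barrier in electronic energy above the minimum at the reactant end of the path at B3LYP-D3(BJ)/def2-SVP in the gas phase that comes to 14.4 kcal/mol. Beside it stands a barrier in electronic energy above the minimum at the reactant end of the path at ωB97M-V/def2-TZVP//B3LYP-D3(BJ)/def2-SVP in the gas phase that comes to 19.0 kcal/mol.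

What do C7-C4 and C5-O1 look like at that point? 35% into the stretch of the path in which the bonds change, the electronic energy at B3LYP-D3(BJ)/def2-SVP in the gas phase stands at 14.4 kcal/mol above the minimum at the reactant end of the path; C7-C4 is 1.74 Å long (bond order 0.66), C5-O1 is 1.93 Å long (0.45). Which of the two has come further there? At the transition state, C7-C4 is less advanced than C5-O1. And its position on the scale from early to late? Judged by how far the bond changes have come at the transition state, 38% on average (under 40% early, over 60% late), the transition state is early; the per cent of the stretch says where it lies on the way, which is another measure.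

Do C7-C4 and C5-O1 change together or one after the other along the path? Along the path C7-C4 lags behind C5-O1. For each bond separately, C5-O1 reaches half of its change at 35% of the stretch of the path in which the bonds change, and C7-C4 reaches half of its change at 51% of that stretch. The path runs in one stage.

Then back to C7-C4 and C5-O1, the two bonds to the bridgeheads. On the computed path, 96% into the stretch of the path in which the bonds change, the electronic energy at B3LYP-D3(BJ)/def2-SVP in the gas phase stands at 23.4 kcal/mol below the minimum at the reactant end of the path; C7-C4 is 2.35 Å long (bond order 0.09), C5-O1 is 2.36 Å long (0.02). At 96% of that stretch the path is not yet at its end: the energy there lies 28.7 kcal/mol above the minimum at the product end of the path. The step has a reaction energy in electronic energy between the minima at the two ends of the path at B3LYP-D3(BJ)/def2-SVP in the gas phase that comes to -52.1 kcal/mol.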